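I begin with what is drawn: `C(Cc1ccccc1)Oc1c2CC[C@H](NC[C:7]#[CH:1])c2ccc1.[N+:6](=[N-:8])=[N:4]Cc1ccc(F)cc1>>c1cc(CCOc2cccc3c2CC[C@@H]3NC[c:7]2[n:8][n:6][n:4]([cH:1]2)Cc2ccc(cc2)F)ccc1`. I read the left side atom by atom. C1 is the terminal alkyne carbon and bears one hydrogen. C7 is the inner alkyne carbon, and a methylene group joins it to the amine nitrogen. C1 and C7 share a triple bond. On the other molecule, N4 carries the fluorobenzyl group, N6 is the middle azide nitrogen and N8 is the terminal one. The right side carries a five-membered triazole ring. I compare the two sides and commit. C1-N4 is a new bond. C7-N8 is a new bond. In kind, the step is a cycloaddition of an azide to a terminal alkyne that gives the 1,4-triazole.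

Next I set down a forecast made blind. The forecaster had the structures, the changing bonds, the method and the questions, and no number. The forecaster judged the alkyne to be unactivated. It thought the remote fluorine would have almost no electronic effect on the azide. The forecaster concluded that the barrier would resemble that of a simple alkyl azide with a simple alkyl alkyne. It expected the bending of the azide and the alkyne to be the main cost. The forecaster reasoned that dispersion contact between the two large fragments should lower the barrier somewhat. It argued that the rings and the flexible ether arm could fold against the fluorobenzyl group. For the lengths, the forecaster reasoned that N8 would carry the larger orbital coefficient, so C7-N8 should be the shorter forming bond. It expected C1-N4 to be the longer one because N4 would have to rehybridise with the benzyl group on it.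

Now I turn to the calculation. Behind both geometries and energies stands the neural network potential OrbMol v2. The potential imitates ωB97M-V with def2-TZVPD. Energies and geometries both include a correction from a small network trained on similar steps at the potential's target DFT level. For the energies, the scale is gas-phase electronic energy, from the separated molecules. I ask how high the climb is, and the answer is an activation barrier of 11.6 kcal/mol. The blind guess of 17.0 kcal/mol for the barrier proved 5.4 kcal/mol too high. Between the two sides I then note a reaction energy that comes to -79.0 kcal/mol, between the separated, relaxed molecules of the two sides. The barrier belongs to one starting conformer.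

I move on to the bonds themselves. Wiberg bond orders and charges were computed with GFN2-xTB. The new bonds show a C1-N4 bond order of 0.26 at the saddle point and a C7-N8 bond order of 0.26. Inside the alkyne unit I read a C1-C7 bond order of 2.58. Inside the azide unit I read an N4-N6 bond order of 1.45 and an N6-N8 bond order of 2.09.

Distances come next. For scale, I take the product: it has a C1-N4 distance of 1.35 Å at the path's product end and a C7-N8 distance of 1.36 Å at the end of the path. Now I go to the saddle point. The optimised structure shows C1-N4 at 2.12 Å at the transition state. The forecast of 2.27 Å for C1-N4 ended up 0.15 Å too long. I set the second new bond beside it. C7-N8 at the saddle, 2.18 Å, is longer than C1-N4, 2.12 Å. The blind guess of 2.12 Å for C7-N8 at the transition state turned out 0.06 Å too short.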